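`O=[S:6]1(=O)[CH2:3][CH:2]=[C:4](c2ncco2)[C@@H:7]1c1ccccc1>>O=[S:6]=O.c1ccc(/[CH:7]=[C:4](/c2ncco2)[CH:2]=[CH2:3])cc1`

`O=[S:6]1(=O)[CH2:3][CH:2]=[C:4](Cl)[C@H:7]1c1ccccc1>>O=[S:6]=O.Cl/[C:4]([CH:2]=[CH2:3])=[CH:7]/c1ccccc1`

The pair shown is made of two reactions of a single class: from left to right as drawn, a cheletropic loss of sulfur dioxide from a 3-sulfolene to a diene each time.

Both reactions start from one molecule, a five-membered ring of one sulfur atom and four carbon atoms with two oxygen atoms on the sulfur, and both end in two molecules, sulfur dioxide and an open-chain diene bearing a phenyl group. On the left-hand side of each, S6 is bonded to the methylene carbon C3 and to C7, the ring carbon that carries the phenyl group, while C2 and C4 are joined by the one double bond of the ring. On the right-hand side the bonds C3-S6 and C7-S6 are gone, and S6 stands with its two oxygen atoms as a separate molecule. C3-C2 rises to a double bond, C4-C7 rises to a double bond, and C2-C4 drops to a single bond.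

The one group that is changed stands on C4: an oxazol-2-yl ring in the oxazol-2-yl member, a chlorine atom in the chloro member. On the left-hand side C4 is a ring carbon of the double bond, next to C7 and so next to a carbon bonded to S6. On the right-hand side C4 is an inner carbon of the diene, bonded to C2 and doubly bonded to C7. On both sides the group therefore sits directly on an atom whose own bonds change.

In the solvent model no structure is relaxed again: reactants and products stand as optimised in the gas phase; the four reaction energies are electronic energies, computed at B3LYP-D3(BJ)/def2-SVP; two reaction energies within 1.0 kcal/mol of each other are too close to call; otherwise the more negative one is named as the lower; right-hand side less left-hand side, taken between the separate, relaxed molecules of the two sides: that is either member's reaction energy.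

The oxazol-2-yl member's reaction energy in the gas phase amounts to 9.2 kcal/mol, the chloro member's to 6.1 kcal/mol; the chloro member's reaction energy is the lower of the two, by 3.1 kcal/mol.

For the reaction energy in a conductor-like polarizable continuum model of acetonitrile the calculation returns 13.3 kcal/mol for the oxazol-2-yl member and 9.2 kcal/mol for the chloro member: a difference of 4.1 kcal/mol, and the chloro member lies lower.

The chloro member's reaction energy less the oxazol-2-yl member's equals the energy of an exchange on paper, in which the chloro member's reaction runs forwards and the oxazol-2-yl member's backwards.

From the gas phase to the conductor-like model of acetonitrile, +4.1 kcal/mol is the shift of the oxazol-2-yl member's reaction energy and +3.1 kcal/mol that of the chloro member's: the difference goes from -3.1 kcal/mol to -4.1 kcal/mol, a change of 1.0 kcal/mol.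

For 365 pairs from 285 reactions of the class, this change of medium shifts a reaction energy by 3.2 kcal/mol and the difference within a pair by 0.5 kcal/mol, median sizes; in eight pairs out of ten the difference changes by at most 0.9 kcal/mol; a lower member is named in the gas phase in 269 pairs; in the conductor-like model of acetonitrile that member stays lower in 258, gives way in none, and the call is too close in 11; this pair was itself counted.

On a further pair from this class, take the difference as it stands in the gas phase and use that value in the conductor-like model of acetonitrile: eight pairs out of ten stay within 0.9 kcal/mol; the ranking is kept in 258 of 269 ranked pairs; the 0.5 kcal/mol of a difference compares with 3.2 kcal/mol for a reaction energy on its own: at least double; whether the continuum model is right in itself, these counts do not say.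

The rule, applied to this pair, misses by 1.0 kcal/mol, outside the 0.9 kcal/mol allowed; the chloro member stays the lower member, in the gas phase and in the conductor-like model of acetonitrile.

How often such an estimate holds was counted on some computed cases of the class; for further cases it may hold less often.

B3LYP-D3(BJ)/def2-SVP puts the gas-phase reaction energies too low: on the same geometries ωB97M-V/def2-TZVP gives +18.6 kcal/mol for the oxazol-2-yl member and +15.2 kcal/mol for the chloro member.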